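`CC[O:3][C:9]1(CCOC)[N:8]=[N:1]1>>CC[O:3][C:9]CCOC.[N:8]#[N:1]`

`CC[O:3][C:9]1(CN(C)C(C)=O)[N:8]=[N:1]1>>CC[O:3][C:9]CN(C)C(C)=O.[N:8]#[N:1]`

The pair shown is made of two reactions of a single class: from left to right as drawn, a loss of dinitrogen from a diazirine to a carbene each time.

Same in both: the three-membered ring of C9, N8 and N1 on the left, with an ethoxy group bound to C9 through O3 and a methylene carbon as the other substituent on C9. Left-hand side of each reaction: one molecule, the diazirine. Right-hand side: two molecules, the carbene and dinitrogen. The bond changes are identical for the methoxymethyl member and the acetyl(methyl)amino member. C9-N8 and C9-N1 break, so the ring is gone on the right and N8 and N1 form a separate molecule. N8-N1 is drawn double on the left and triple on the right. On the right, C9 has two bonds, one to O3 and one to the methylene carbon. The one group that differs is the substituent on that methylene carbon: a methoxymethyl group in the methoxymethyl member, with its own methylene joined to a methoxy oxygen, and in the acetyl(methyl)amino member a nitrogen carrying a methyl and an acetyl group. It sits one carbon away from C9, on no atom whose bonds change and next to none, and it has that place on both sides.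

What is compared throughout is the electronic reaction energy in the gas phase; the four numbers rest on the structures optimised at B3LYP-D3(BJ)/def2-SVP; right-hand side less left-hand side, taken between the separate, relaxed molecules of the two sides: that is either member's reaction energy; two reaction energies within 1.0 kcal/mol of each other are too close to call; otherwise the more negative one is named as the lower.

For the reaction energy at B3LYP-D3(BJ)/def2-SVP the calculation returns 4.7 kcal/mol for the methoxymethyl member and 5.9 kcal/mol for the acetyl(methyl)amino member; the methoxymethyl member's reaction energy is the lower of the two, by 1.2 kcal/mol.

At ωB97M-V/def2-TZVP the reaction energy of the methoxymethyl member is -0.5 kcal/mol and that of the acetyl(methyl)amino member -0.2 kcal/mol; neither is named as the lower, since 0.3 kcal/mol is too close to call.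

The difference, the acetyl(methyl)amino member's reaction energy less the methoxymethyl member's, is itself a reaction energy: that of a formal exchange, the acetyl(methyl)amino member's reaction run forwards and the methoxymethyl member's run backwards.

As the level changes, the methoxymethyl member's reaction energy shifts by -5.2 kcal/mol, the acetyl(methyl)amino member's by -6.1 kcal/mol; the difference between the two changes by 0.9 kcal/mol, from +1.2 kcal/mol to +0.3 kcal/mol.

The count for this class covers 102 pairs built from 78 reactions: this change of level shifts a reaction energy by 6.2 kcal/mol and the difference within a pair by 0.4 kcal/mol, median sizes; in eight pairs out of ten the difference changes by at most 0.9 kcal/mol; a lower member is named at B3LYP-D3(BJ)/def2-SVP in 64 pairs; at ωB97M-V/def2-TZVP that member stays lower in 55, gives way in none, and the call is too close in 9; this pair was itself counted.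

Given a further pair from this class, estimate the difference at ωB97M-V/def2-TZVP by the one at B3LYP-D3(BJ)/def2-SVP; eight times out of ten the two lie within 0.9 kcal/mol; of the 64 ranked pairs the ranking survives in 55; for a single reaction energy the median shift is 6.2 kcal/mol, two times the difference's 0.4 kcal/mol or more; agreement between the two settings is counted; the accuracy of either level is a separate matter.

For this pair the rule is off by 0.9 kcal/mol, a miss within the 0.9 kcal/mol that covers eight pairs in ten; at B3LYP-D3(BJ)/def2-SVP the lower reaction energy belongs to the methoxymethyl member; at ωB97M-V/def2-TZVP the call is too close.

How often such an estimate holds was counted on some computed cases of the class; for further cases it may hold less often.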